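The forecaster could see the two drawn structures, the list of bonds that change, and the level and medium of the calculation; it saw no geometry of the saddle point and no energy. The reactant is `N/[CH:8]=[CH:4]\N[C@H:3](O)[CH:6]=O` and the product is `N[C@H:8]([CH:6]=O)[C@H:4]1N[C@@H:3]1O`. In the reactant, C3 carries a hydroxyl group, the formyl carbon C6 and a nitrogen that is also bonded to C4. C4 is joined by a double bond to C8, and C8 bears an amino group. In the product the formyl group stands on C8, and C3, C4 and the bridging nitrogen make up a ring of three atoms. Between the two pictures C3-C6 breaks, C6-C8 forms and C3-C4 forms, while C4-C8 drops to a single bond. The four reacting carbon atoms form a ring of four atoms at the transition state.

The forecaster reasoned that a carbon group shifting over so short a framework would have no easy orbital arrangement. It reasoned that the formyl carbon would have to bond to two centres at once while a ring of three atoms closes. The forecaster thought that the substituents would give only limited help. It reasoned that C3 could take up positive character next to its oxygen and nitrogen, and that C8 could donate into the formyl carbon. From this polarity the forecaster expected unequal progress of the bonds, with the closure of C3-C4 expected to be the further advanced of the two new bonds. C6-C8 was accordingly expected to be the longer of the two forming contacts. The forecaster also judged that the product would lie above the reactant, since it thought the small ring and the lost conjugation would both cost energy. The forecaster concluded that the transition state should be late, and that the barrier should be high.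

The geometry comes next. The calculation gives, for the saddle point, lengths of 1.94 Å for C3-C4 and 1.85 Å for C6-C8 and 2.09 Å for C3-C6 at the transition state. On the two forming bonds: C3-C4 at the transition state, 1.94 Å, is longer than C6-C8, 1.85 Å. A word on definitions belongs here: the charges are IAO charges and the bond orders are of Wiberg's kind, in the IAO basis, at B3LYP-D3(BJ)/def2-SVP on the data set's geometries. On the ring closure the calculation finds that C3-C4 has made 28% of its change in bond order at the transition state. On the transfer of the formyl group it finds that C6-C8 has made 54% of its change in bond order, and C3-C6 has made 55% of its change in bond order. The forecast that C3-C4 would be the further advanced of the two new bonds, and C6-C8 the longer, does not hold. For the former double bond the calculation gives C4-C8 with a bond order of 1.18. For the saddle point as a whole, on average the three forming and breaking bonds stand at 46% of their change in bond order.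

Now the energies, for which a convention is needed: barriers are counted from the reactant as the data set optimised it on its own; unless something else is named they are given in electronic energy, in the gas phase, at B3LYP-D3/TZVP. The RGD1 data set reports no path followed from this saddle point at a DFT level; it assigned the saddle point to this reaction with a trained classifier; the energies, at B3LYP-D3/TZVP, are the set's own, and the bond orders and charges are ours, at B3LYP-D3(BJ)/def2-SVP on the set's geometries. The calculation gives a 77.9 kcal/mol barrier in electronic energy at B3LYP-D3/TZVP in the gas phase (above the reactant as the data set optimised it on its own). For the balance between the two sides it gives a reaction energy of 15.2 kcal/mol in electronic energy at B3LYP-D3/TZVP in the gas phase (between the molecules of the two sides, each as the data set optimised it on its own). For the back reaction it gives a reverse barrier in electronic energy at B3LYP-D3/TZVP in the gas phase (above the product as the data set optimised it on its own) that comes to 62.7 kcal/mol.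

The verdicts can be taken item by item. On the ring-closing distance: the blind forecast of 1.95 Å for C3-C4 at the transition state was 0.01 Å too long, which counts as a hit. On the distance from the formyl carbon to its new partner: the forecast of 2.15 Å for C6-C8 was 0.30 Å too long. On the position of the saddle point: the blind forecast that the transition state would be late does not hold: the saddle point is central. On the height of the barrier: the blind forecast of 48.0 kcal/mol for the barrier in electronic energy at B3LYP-D3/TZVP in the gas phase (above the reactant as the data set optimised it on its own) was 29.9 kcal/mol too low.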